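A: The forecaster could see the two drawn structures, the reactant `C[O:9][NH:7][C@:3](C)(N)[NH:8]C` and the product `C[O:9][C@:3](C)(N)[NH:7][NH:8]C`, and the list of bonds that change. It saw no geometry of the saddle point and no energy.

B: What do the drawings say by themselves?

A: In the reactant C3 carries a methyl group, an amino group, the methylamino nitrogen N8 and the nitrogen N7, and N7 carries the methoxy oxygen O9. In the product O9 sits on C3 and N8 sits on N7. The bond from C3 to N7 is there on both sides. Two new bonds, N7-N8 and C3-O9, form. Two old ones, C3-N8 and N7-O9, break. The four reacting atoms make a ring of four.

B: And what did the forecaster build on that?

A: The forecaster pictured one step in which both groups swap places at once. It reasoned that each migrating group would have to bridge two centres in a tight ring, and that lone pairs on nitrogen and oxygen would repel there. The forecaster concluded that a double shift of this kind should be costly. It thought the amino group might ease the loosening at C3 somewhat.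

B: And the position of the transition state?

A: The forecaster judged the four-centre geometry to look symmetric, and it expected a central transition state. Both forming bonds were expected to be considerably stretched there. The forecaster guessed that the nitrogen-nitrogen contact would be somewhat the shorter of the two, because it thought the nitrogen-oxygen bond would be largely gone.

B: Then the geometry. What does the calculation give for the four distances?

A: The saddle point shows N7-N8 at 1.41 Å and C3-O9 at 2.40 Å and C3-N8 at 2.31 Å and N7-O9 at 2.55 Å at the transition state.

B: Distances alone do not tell me how much bonding is present. What is the yardstick?

A: For what comes next, bond orders are Wiberg bond orders in the IAO basis and charges are IAO charges, at B3LYP-D3(BJ)/def2-SVP on the data set's geometries. The calculation gives a bond order of 1.01 for N7-N8 at the transition state and a bond order of 0.16 for C3-O9. On the two breaking bonds: the bond order of C3-N8 at the transition state, 0.04, and that of N7-O9, 0.04, are about the same.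

B: And as shares of each bond's change?

A: On the new bonds: N7-N8 stands at 99% of its change in bond order at the transition state, and C3-O9 stands at 15% of its change in bond order. On the other three taken as a group: at the transition state, N7-N8, C3-N8 and N7-O9 are about equally far along. On the average: the four forming and breaking bonds have made 78% of their change in bond order on average at the transition state.

B: Where does the charge sit in that picture?

A: The calculation gives -0.76 e on O9 and 0.37 e on C3.

B: Now the energies. State the convention before any value.

A: Here, barriers are counted from the reactant as the data set optimised it on its own; unless something else is named they are given in electronic energy, in the gas phase, at B3LYP-D3/TZVP. Bond orders and charges are ours, at B3LYP-D3(BJ)/def2-SVP on the geometries of the RGD1 data set; the energies are that set's own, at B3LYP-D3/TZVP; the set assigned the saddle point to this reaction with a trained classifier, and it reports no path followed from it at a DFT level. The calculation gives a 17.0 kcal/mol barrier in electronic energy at B3LYP-D3/TZVP in the gas phase (above the reactant as the data set optimised it on its own).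

B: And the two sides against each other?

A: The calculation gives a -13.8 kcal/mol reaction energy in electronic energy at B3LYP-D3/TZVP in the gas phase (between the molecules of the two sides, each as the data set optimised it on its own). For the way back it gives a 30.8 kcal/mol reverse barrier in electronic energy at B3LYP-D3/TZVP in the gas phase (above the product as the data set optimised it on its own).

B: Then item by item. The nitrogen-nitrogen distance?

A: On N7-N8: the blind forecast of 1.90 Å for N7-N8 at the transition state came out 0.49 Å too long.

B: The carbon-oxygen distance?

A: On C3-O9: the forecast of 2.00 Å for C3-O9 came out 0.40 Å too short.

B: The position of the saddle point?

A: On that point, the blind forecast that the transition state would be central does not hold: the saddle point is late.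

B: And the barrier?

A: On the barrier, the blind forecast of 50.0 kcal/mol for the barrier in electronic energy at B3LYP-D3/TZVP in the gas phase (above the reactant as the data set optimised it on its own) came out 33.0 kcal/mol too high.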